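Note to self: start with the drawing and what sits on the reacting atoms: `CO[C@@H:9]1[CH:1]=[N:6][CH2:7]1>>CO/[CH:9]=[CH:1]/[N:6]=[CH2:7]`.

As drawn, from left to right, this step is a four-electron ring opening of a 1-azetine.

The reactant is a four-membered ring of three carbons and one nitrogen, with one methoxy group as its single substituent. That group is attached through oxygen to C9, which also carries one hydrogen and is the one stereocentre in the molecule. C9 has two neighbours in the ring, C1 and C7. C1 carries one hydrogen and is the carbon end of the ring's double bond, C1-N6. N6 carries neither hydrogen nor substituent, and its second neighbour is C7. C7 is a methylene carbon, linking N6 back to C9. All four ring atoms are therefore reacting atoms, and the methoxy group stands directly on one of them. Neither side of the reaction has a formal charge, and reactant and product are isomers: one molecule in, one molecule out.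

Now the bonds. C9-C7 breaks, and that opens the ring. No bond forms between atoms that were apart in the reactant. C9-C1 rises to a double bond. N6-C7 rises to a double bond. C1-N6 drops to a single bond. Nothing in the methoxy group changes as drawn.

The product has no ring. It is an open chain with the methoxy group at C9 on one end and a methylene end at C7 on the other. C9 is no longer a stereocentre, and the methoxy group and N6 are drawn trans across C9-C1.

Counted from the reactant at its lowest located minimum; in this class one molecule passes through the saddle point; all at B3LYP-D3(BJ)/def2-SVP in the gas phase, the geometries and harmonic frequencies too.

Vibrations keep half a quantum each even at absolute zero: the zero-point energy; its change on the way to the saddle point goes into the barrier.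

The barrier goes from 24.8 kcal/mol in electronic energy to 23.4 kcal/mol with zero-point energy: by -1.4 kcal/mol.

In the 329 reactions counted for this class the median correction is -1.8 kcal/mol, four in five from -2.1 kcal/mol to -1.5 kcal/mol.

Taking 1.8 kcal/mol off the electronic barrier of each of these reactions gave the one with zero-point energy to within 0.3 kcal/mol in at least four cases in five: the margin to keep.

Here: 24.8 kcal/mol less 1.8 kcal/mol leaves 23.0 kcal/mol, against 23.4 kcal/mol computed: 0.4 kcal/mol apart, outside the margin.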